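Question: how does the step `C/[N:4]=[N+:3](\C)[N-:8]c1ccc(F)cc1.FC(F)(F)[C:7]#[CH:6]>>C[N:4]1[N:3](C)[N:8](c2ccc(F)cc2)[CH:6]=[C:7]1C(F)(F)F` run along its path, where does its transition state lie, and do its new bonds change together or one after the other?

Answer: the bonds change in a ring of five atoms, N4, N3, N8, C6 and C7. As drawn, from left to right, this step is a 1,3-dipolar cycloaddition of an azimine to an alkyne.

In the azimine `C/[N:4]=[N+:3](\C)[N-:8]c1ccc(F)cc1` the three nitrogen atoms form a chain. N4 carries a methyl group and is drawn with a double bond to N3. N3 carries another methyl group and the formal positive charge. N8, at the other end of the chain, carries the formal negative charge and the fluorophenyl group. In the alkyne `[CH:6]#[C:7]C(F)(F)F` a triple bond joins C6, which carries the hydrogen, to C7, which carries the trifluoromethyl group.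

Two bonds form: N4-C7 and N8-C6. N4-N3 drops to a single bond, and C7-C6 is drawn as a double bond in the product `C[N:4]1[C:7](C(F)(F)F)=[CH:6][N:8](c2ccc(F)cc2)[N:3]1C`. The formal charges on N3 and N8 are gone from that drawing. It shows a five-membered ring with three nitrogen atoms in a row and one carbon-carbon double bond.

Three questions are open. How high is the saddle point? Where on the path does it lie? In what order do the two new bonds change?

Barriers are counted from the complex of the two partners; unless something else is named they are given in electronic energy, in the gas phase, at B3LYP-D3(BJ)/def2-SVP. Bond orders are Wiberg bond orders in the IAO basis. The two gaps to watch in the ring are N4-C7 and N8-C6, and the reader can hold them against the energy at each point. 26% into the stretch of the path in which the bonds change, the electronic energy at B3LYP-D3(BJ)/def2-SVP in the gas phase stands at 12.7 kcal/mol above the complex of the two partners; N4-C7 is 2.30 Å long (bond order 0.17), N8-C6 is 2.37 Å long (0.15).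

Now the top of the climb. The saddle point of this path has a 15.9 kcal/mol barrier in electronic energy above the complex of the two partners at B3LYP-D3(BJ)/def2-SVP in the gas phase. Right beside it stands a 17.2 kcal/mol barrier in electronic energy above the complex of the two partners at ωB97M-V/def2-TZVP//B3LYP-D3(BJ)/def2-SVP in the gas phase.

Where on the path does that saddle point lie? The transition state lies at 44% of the stretch of the path in which the bonds change. Judged by how far the bond changes have come, the transition state is early.

The next place to look lies past the saddle point: the same two gaps, N4-C7 and N8-C6, and the energy that goes with them. 74% into the stretch of the path in which the bonds change, the electronic energy at B3LYP-D3(BJ)/def2-SVP in the gas phase stands at 3.3 kcal/mol below the complex of the two partners; N4-C7 is 1.75 Å long (bond order 0.80), N8-C6 is 1.75 Å long (0.79). At 74% of that stretch the path is not yet at its end: the energy there lies 43.2 kcal/mol above the minimum at the product end of the path. The calculation gives a reaction energy in electronic energy between the minima at the two ends of the path at B3LYP-D3(BJ)/def2-SVP in the gas phase that comes to -46.5 kcal/mol.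

Do the two new bonds change together or one after the other? Along the path N8-C6 and N4-C7 change together. How does each of them stand against the stretch of the path? N4-C7 reaches half of its change at 57% of the stretch of the path in which the bonds change, and N8-C6 reaches half of its change at 56% of that stretch.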